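Exam question: which bonds change in the step `C/[CH:5]=[CH:1]/[CH2:4][SiH2:2]c1ccc(F)cc1>>C[C@@H:5]([CH:1]=[CH2:4])[SiH2:2]c1ccc(F)cc1`, and where does this step stand in its class?

Silicon Si2 carries two hydrogens and a phenyl ring with fluorine para to silicon, and its fourth bond runs to the methylene carbon C4. Next to C4 stands C1, one carbon of the double bond to C5, and C5 bears a methyl group, drawn trans to C4 across that double bond.

The step drawn here, read from left to right, is a 1,3-silyl shift of an allylsilane.

The reactant `C/[CH:5]=[CH:1]/[CH2:4][SiH2:2]c1ccc(F)cc1` is an open-chain silane with a butenyl group on silicon, attached through its methylene end. The product `C[C@@H:5]([CH:1]=[CH2:4])[SiH2:2]c1ccc(F)cc1` is an isomer in which Si2 is bonded to C5. That carbon now bears the methyl group, one hydrogen, C1 and silicon, and it is drawn as a stereocentre with one defined configuration. In the product, C1 is double-bonded to C4, which has become a terminal methylene end. On the product side, Si2-C5 is the new bond and Si2-C4 is lost. Silicon passes from C4 to C5, the far end of the three-carbon unit. C1-C5 drops to a single bond, and C4-C1 rises to a double bond.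

By reaction energy is meant the difference between the reactant and the product, each at its lowest located minimum; the energies are electronic, in the gas phase; both levels are run on one set of geometries, from B3LYP-D3(BJ)/def2-SVP. This step's reaction energy reads 4.6 kcal/mol at B3LYP/def2-SVP and 3.9 kcal/mol at B3LYP-D3(BJ)/def2-SVP: the reaction energy shifts by -0.7 kcal/mol. For this class (227 counted steps), the median shift is -2.0 kcal/mol, with eight of ten between -2.8 kcal/mol and -0.7 kcal/mol; this step is among those counted and lies at the upper end of that span. With a further step of this class in hand, the class's rule gives its reaction energy at B3LYP-D3(BJ)/def2-SVP as the one at B3LYP/def2-SVP less 2.0 kcal/mol, give or take 1.3 kcal/mol, as far as that span reaches from the median; what the margin covers is the shift's spread among the counted steps, not the error of either level. On this step: 4.6 kcal/mol less 2.0 kcal/mol gives 2.6 kcal/mol; the calculation at B3LYP-D3(BJ)/def2-SVP has 3.9 kcal/mol, 1.3 kcal/mol away, inside the margin.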